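`c12cc(c(-n3[c:3]([C:2]([NH:6][c:4]4[cH:5]c(/C(=N\[H])N(C)C)cs4)=[O:7])cc(C)n3)cc1cccc2)F`

The bond that turns is C2-N6, the amide link between a pyrazole and a thiophene: `c12cc(c(-n3[c:3]([C:2]([NH:6][c:4]4[cH:5]c(/C(=N\[H])N(C)C)cs4)=[O:7])cc(C)n3)cc1cccc2)F`. The motion is a rotation around the carbon-nitrogen bond of an N-aryl amide. On the carbonyl carbon C2 sits C3 of the pyrazole. That ring also carries a methyl group and, on the ring nitrogen beside C3, a naphthalene whose carbon next to the point of attachment holds a fluorine. On N6 sit H6 and C4 of the thiophene. C4 has the ring sulfur on one flank and C5 on the other, and the ring carbon next to C5 holds an amidine with a dimethylamino group. The neural network potential OrbMol v2 yielded both geometries and energies.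

The drawing leaves several things open. Which group faces O7 at each end of the turn? Does N6 stay in one plane on the way over, or does it fold into a pyramid? Does C2-N6 stretch at the top of the path, and does C2-O7 answer? Do the rings hold still while the amide turns? And what does the passage cost?

Take the ends of the turn first. At the start C4 stands on the side of O7, and at the end H6 does. The dihedral angle O7-C2-N6-H6 is about 175° at the start, 69° in the transition structure and about 0° at the end. The torsion angle O7-C2-N6-C4 reads -61° at the saddle point, against about 0° at the start and about -165° at the end. At the transition state both groups on N6 lean toward O7, one on each face of the carbonyl plane. Now the nitrogen. At the saddle point the sum of the three bond angles at N6 comes to about 340°; it is 360° at the start and 359° at the end. Just one of the two paths over the top was computed. Then the bonds. C2-N6 passes from 1.37 Å at the start to 1.44 Å at the transition state and to 1.38 Å at the end. C2-O7 passes from 1.21 Å through 1.20 Å at the transition state to 1.21 Å. The neighbouring rings join in. A turn about C3-C2 comes with the motion, and a turn about N6-C4 comes with the motion. The departure from flat about N6-C4 reads about 10° at the saddle, against about 15° at the start and about 55° at the end.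

That leaves the energies. Values are gas-phase electronic energy, counted from the starting minimum. The passage over the saddle point costs a 14.9 kcal/mol barrier. The barrier is that of one initial conformer. The second minimum sits 2.7 kcal/mol above the first. From there the molecule faces a barrier of 12.2 kcal/mol for the way back. OrbMol v2 was trained to match ωB97M-V/def2-TZVPD.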